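Groups at the reacting atoms, straight off the drawing: `C/[CH:4]=[CH:2]/[CH:3]=[CH:6]\[C:5](C1CC1)=[C:8]=O>>C[C@@H:4]1[CH:2]=[CH:3][CH:6]=[C:5](C2CC2)[C:8]1=O`. As drawn, from left to right, this step is a six-electron ring closure of a dienylketene to a cyclohexa-2,4-dienone. C4 carries a methyl group and one hydrogen. C8 is the central carbon of the ketene, doubly bonded to oxygen and to C5. Next to it, C5 carries the cyclopropyl group. The reactant is an open chain: the methyl group, then C4, C2, C3, C6, C5, C8 and the ketene oxygen, with double bonds at C2-C4, C6-C3 and C8-C5. The C6-C3 double bond is drawn cis, with C2 and C5 on the same side; the C2-C4 double bond is drawn trans, with the methyl group and C3 on opposite sides. The product is a single six-membered carbon ring bearing a ketone. The new bond is C8-C4, which closes that ring; no bond is lost outright. C2-C4 drops to a single bond, C6-C3 drops to a single bond and C8-C5 drops to a single bond. C3-C2 rises to a double bond and C5-C6 rises to a double bond. C8 is the ketone carbon of the product, bonded to C4 and C5. C4 holds the methyl group, hydrogen, C2 and C8 in the product, and is drawn with one configuration. By reaction energy is meant the difference between the reactant and the product, each at its lowest located minimum; the energies are electronic, in the gas phase; one set of geometries, optimised at B3LYP-D3(BJ)/def2-SVP, serves both levels. From M06-2X/def2-TZVP to ωB97M-V/def2-TZVP this step's reaction energy goes from -25.7 kcal/mol to -27.7 kcal/mol; the shift is -2.0 kcal/mol. Among the 127 steps counted for this class, shifts run from -3.1 kcal/mol to -1.8 kcal/mol in eight cases of ten, with a median of -2.3 kcal/mol; this step, one of those counted, lies inside that span. With a further step of this class in hand, take 2.3 kcal/mol off the value at M06-2X/def2-TZVP, and the result estimates its reaction energy at ωB97M-V/def2-TZVP, allowing 0.8 kcal/mol (how far the span above reaches from its median); that margin is on the change of level alone. This step by the rule: -25.7 kcal/mol less 2.3 kcal/mol comes to -28.0 kcal/mol, where ωB97M-V/def2-TZVP gives -27.7 kcal/mol; 0.3 kcal/mol apart, inside the margin.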